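In `CN(C)/[CH:7]=[CH:4]/[CH:1]=[CH2:3].FC[CH:6]=[O:2]>>CN(C)[C@H:7]1[CH:4]=[CH:1][CH2:3][O:2][C@H:6]1CF`, a dimethylamino group sits on C7, one end of the diene, and the other end, C3, is a methylene end. The aldehyde carries a fluoromethyl group on its carbonyl carbon C6, and its carbonyl oxygen is O2.

As drawn, from left to right, this step is a hetero-Diels-Alder reaction of a diene with a heterodienophile.

The new bonds are C7-C6 and C3-O2, which close a six-membered ring holding C7, C4, C1, C3, O2 and C6. C4-C1 rises to a double bond, while C7-C4, C1-C3 and C6-O2 each drop to a single bond. The path runs through an endo transition state whose reacting atoms form a ring of six.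

How high should the barrier to this reorganisation be? From these structures the forecaster reasoned, mistakenly, that the nitrogen lone pair would push electron density through the conjugated system onto C7, when in fact that density goes to C4 and the far end, C3. It reasoned that the fluoromethyl group would make C6 more electrophilic still. The forecaster concluded that this polarized pairing would lower the barrier relative to an unactivated diene and carbonyl.

For the overall energy, the forecaster reasoned that trading the strong carbonyl pi bond for a carbon-oxygen sigma bond would gain less than an all-carbon cycloaddition. It also thought that the diene would give up its conjugation. The forecaster judged that the ring closure and the new carbon-carbon single bond would make the reaction favorable overall.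

Now the energies. The level is ωB97M-V/def2-TZVP//B3LYP-D3(BJ)/def2-SVP in the gas phase, the energies are given in electronic energy and a barrier is counted from the separated molecules, unless something else is named. The saddle point stands at a 26.8 kcal/mol barrier at ωB97M-V/def2-TZVP//B3LYP-D3(BJ)/def2-SVP in the gas phase, in electronic energy, above the separated molecules. The blind forecast of 13.0 kcal/mol for the barrier in electronic energy above the separated molecules at ωB97M-V/def2-TZVP//B3LYP-D3(BJ)/def2-SVP in the gas phase was 13.8 kcal/mol too low.

That figure is the bare electronic one, and the same saddle point can be quoted in other kinds of energy. The first step away from it leads to a 29.7 kcal/mol barrier at ωB97M-V/def2-TZVP//B3LYP-D3(BJ)/def2-SVP in the gas phase, in electronic energy with zero-point energy, above the separated molecules. Going from electronic energy to electronic energy with zero-point energy at B3LYP-D3(BJ)/def2-SVP in the gas phase raises the barrier, counted from the separated molecules, by 2.9 kcal/mol. Enthalpy comes next, with a 28.3 kcal/mol barrier at ωB97M-V/def2-TZVP//B3LYP-D3(BJ)/def2-SVP in the gas phase, in enthalpy, above the separated molecules. Going from electronic energy to enthalpy at B3LYP-D3(BJ)/def2-SVP in the gas phase raises the barrier, counted from the separated molecules, by 1.5 kcal/mol.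

The free energy then appears as a 43.9 kcal/mol barrier at ωB97M-V/def2-TZVP//B3LYP-D3(BJ)/def2-SVP in the gas phase, in free energy (harmonic, 1 atm), above the separated molecules. Going from electronic energy to free energy (harmonic, 1 atm) at B3LYP-D3(BJ)/def2-SVP in the gas phase raises the barrier, counted from the separated molecules, by 17.1 kcal/mol. The treatment of the low modes gives a 44.0 kcal/mol barrier at ωB97M-V/def2-TZVP//B3LYP-D3(BJ)/def2-SVP in the gas phase, in free energy (low modes after Grimme, 1 atm), above the separated molecules.

For a dissolved species, the standard state of a free energy is the reference concentration at which each molecule is taken to be present when that free energy is quoted. On the molar standard state the harmonic treatment arrives at a 42.0 kcal/mol barrier at ωB97M-V/def2-TZVP//B3LYP-D3(BJ)/def2-SVP in the gas phase, in free energy (harmonic, 1 M), above the separated molecules. With the low modes after Grimme, the figure is a 42.2 kcal/mol barrier at ωB97M-V/def2-TZVP//B3LYP-D3(BJ)/def2-SVP in the gas phase, in free energy (low modes after Grimme, 1 M), above the separated molecules.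

Where the step leads remains. The path closes with a reaction energy of -15.3 kcal/mol at ωB97M-V/def2-TZVP//B3LYP-D3(BJ)/def2-SVP in the gas phase, in electronic energy, between the minima at the two ends of the path. The calculation gives a reaction energy of -11.4 kcal/mol at B3LYP-D3(BJ)/def2-SVP in the gas phase, in electronic energy, between the minima at the two ends of the path. The step also has a reaction energy of -21.7 kcal/mol at ωB97M-V/def2-TZVP//B3LYP-D3(BJ)/def2-SVP in the gas phase, in electronic energy, between the separate, relaxed molecules of the two sides. The blind forecast of -21.0 kcal/mol for the reaction energy in electronic energy between the separate, relaxed molecules of the two sides at ωB97M-V/def2-TZVP//B3LYP-D3(BJ)/def2-SVP in the gas phase was 0.7 kcal/mol too high, which counts as a hit.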